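`C[C:3]1=[CH:7]C[CH:9]=[CH:6]1.N#C[C:1]#[CH:4]>>C[C:3]1=[CH:6][C@@H:9]2C[C@H:7]1[C:1](C#N)=[CH:4]2`

`N#C[C:3]1=[CH:7]C[CH:9]=[CH:6]1.N#C[C:1]#[CH:4]>>N#C[C:3]1=[CH:6][C@H:9]2C[C@@H:7]1[C:1](C#N)=[CH:4]2`

The two reactions shown share their class: either one, taken from left to right as drawn, is a Diels-Alder reaction with an alkyne as the dienophile.

One swap separates the two drawings: the group on C3 is methyl in the methyl member and cyano in the cyano member. Left-hand side, in each: a five-membered carbon ring with double bonds C3-C7 and C6-C9 and a methylene carbon between C7 and C9, plus a separate alkyne, whose C1 carries a cyano group and whose C4 carries a hydrogen. Right-hand side, in each: one bicyclic molecule, a six-membered ring of C7, C3, C6, C9, C4 and C1, bridged across C7 and C9 by that methylene carbon.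

Two bonds form, C7-C1 and C9-C4. C7-C3 and C6-C9 each drop to a single bond, C3-C6 rises to a double bond, and C1-C4 is triple on the left and double on the right.

The changed group sits on C3 on both sides. That puts it directly on an atom whose bonds change, at C7-C3 and C3-C6, and next to C7, one end of the new bond C7-C1. C3 itself is in neither new bond. In the cyano member's product, cyano groups stand on C3 and on C1, both joined to C7.

Only the level changes; the reaction energies stay electronic and in the gas phase; one definition serves both members: right-hand side less left-hand side, taken between the separate, relaxed molecules of the two sides; which member has the lower, that is the more negative, reaction energy is said only for differences above 1.0 kcal/mol; the structures of reactants and products were optimised once, at B3LYP-D3(BJ)/def2-SVP, and both levels use them.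

At B3LYP-D3(BJ)/def2-SVP, -40.0 kcal/mol is computed as the reaction energy of the methyl member, -38.1 kcal/mol as that of the cyano member: a difference of 1.9 kcal/mol, and the methyl member lies lower.

At ωB97M-V/def2-TZVP the methyl member shows a reaction energy of -41.4 kcal/mol, the cyano member one of -39.2 kcal/mol; the difference comes to 2.2 kcal/mol, and the lower value belongs to the methyl member.

The difference, the cyano member's reaction energy less the methyl member's, is itself a reaction energy: that of a formal exchange, the cyano member's reaction run forwards and the methyl member's run backwards.

As the level changes, the methyl member's reaction energy shifts by -1.4 kcal/mol, the cyano member's by -1.1 kcal/mol; with its sign, the difference is +1.9 kcal/mol before and +2.2 kcal/mol after the change, 0.3 kcal/mol apart.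

From 157 reactions of this class 112 pairs were formed and counted: by size, reaction energies shift by 2.5 kcal/mol in the median and differences change by 0.5 kcal/mol; eight in ten differences change by no more than 1.4 kcal/mol; 92 pairs can be ranked at B3LYP-D3(BJ)/def2-SVP, and at ωB97M-V/def2-TZVP the ranking is unchanged in 81, reversed in none and lost, as too close, in 11; this pair is one of the pairs counted for the class.

In the case of one more pair from this class, the difference at B3LYP-D3(BJ)/def2-SVP serves as the estimate at ωB97M-V/def2-TZVP, to within 1.4 kcal/mol eight times out of ten; in 81 of the 92 ranked pairs the lower member stays the same; single reaction energies are shifted at least twice as much, 2.5 kcal/mol against 0.5 kcal/mol in the median; agreement between the two settings is counted; the accuracy of either level is a separate matter.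

Carried over unchanged, this pair's difference would be off by 0.3 kcal/mol, within the 1.4 kcal/mol allowed; and the methyl member keeps the lower reaction energy from B3LYP-D3(BJ)/def2-SVP to ωB97M-V/def2-TZVP.

How often such an estimate holds was counted on some computed cases of the class; for further cases it may hold less often.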